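The bonds to be made and broken are named by the atom labels of `C[C:7](C)=[O+:5][O-:2].CC(=O)OCC1([SH:4])CC1>>CC(=O)OCC1([S:4][C:7](C)(C)[O:5][OH:2])CC1`. The step drawn here, read from left to right, is an addition of the S-H bond of a single thiol molecule across a carbonyl oxide, computed in the gas phase. On the product side, C7-S4 and O2-H4 are new bonds and S4-H4 is gone. H4 passes from S4 to O2. On the left, the carbonyl oxide is a chain of C7, O5 and O2. C7 carries two methyl groups and a double bond to O5, O5 bears a formal positive charge, and O2, bonded to O5 alone, bears a formal negative charge. The other molecule on the left is a thiol built on a three-membered carbocycle. One carbon of that ring carries both substituents: S4 with its hydrogen H4, and a methylene group that bears an acetate ester through its oxygen. The product is one neutral molecule with no formal charges. C7-O5 drops to a single bond. C7 now has four single bonds, to S4, to O5 and to the two methyl carbons. S4 links C7 to the ring carbon as a thioether sulfur, and O5, O2 and H4 make up a hydroperoxide group on C7. The energies are electronic, in the gas phase; reaction energies are differences between the separate, relaxed molecules of the two sides; both levels are run on one set of geometries, from B3LYP-D3(BJ)/def2-SVP. From M06-2X/def2-TZVP to ωB97M-V/def2-TZVP this step's reaction energy goes from -46.8 kcal/mol to -45.9 kcal/mol; the shift is +0.9 kcal/mol. For this class (92 counted steps), the shift has a median of +0.9 kcal/mol, eight of ten from +0.7 kcal/mol to +1.2 kcal/mol; this step is among those counted and lies inside that span. With a further step of this class in hand, the class's rule gives that step's reaction energy at ωB97M-V/def2-TZVP as the one at M06-2X/def2-TZVP plus 0.9 kcal/mol, allowing 0.3 kcal/mol, that span's farthest reach from its median; the margin is on the shift between the two levels alone, not on how accurate either level is. Worked on this step, -46.8 kcal/mol plus 0.9 kcal/mol makes -45.9 kcal/mol: the value at ωB97M-V/def2-TZVP, to the tenth; taken over unchanged, the value at M06-2X/def2-TZVP would lie 0.9 kcal/mol from the one at ωB97M-V/def2-TZVP.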